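Start with the atoms that have to react. The reaction as drawn is `O=[C:2]=[C:3](F)F.FC(F)(F)OC[C:7]#[CH:5]>>O=[C:2]1[C:3](F)(F)[CH:5]=[C:7]1COC(F)(F)F`. In the ketene, C2 is the central carbon: it carries the oxygen and is double-bonded to C3, and C3 bears both fluorines. In the alkyne, C5 is the terminal carbon and carries a hydrogen. C7 is the inner alkyne carbon, and next to it stands a methylene group, joined through an oxygen to a trifluoromethyl group.

As drawn, from left to right, this step is a [2+2] cycloaddition of a ketene with an alkyne to a cyclobutenone.

Two bonds form, C3-C5 and C2-C7. C3-C2 drops to a single bond. C7-C5 is drawn triple on the left and double on the right. The product holds a four-membered ring, and the side chain stays on the ring carbon bonded to the carbonyl carbon.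

The drawing gives no height. What has to be known is a number, and a number of this kind needs a zero. From which point is the climb counted? Does the figure stay put when the energy is recomputed on the same geometries? And where does the step finish?

First the terms have to be fixed: unless something else is named, barriers are counted from the separated molecules and given in electronic energy, in the gas phase, at ωB97M-V/def2-TZVP//B3LYP-D3(BJ)/def2-SVP. On that count, the calculation finds a barrier that comes to 9.3 kcal/mol above the separated molecules, in electronic energy at ωB97M-V/def2-TZVP//B3LYP-D3(BJ)/def2-SVP in the gas phase.

The two molecules also meet in a complex at the reactant end of the path, and that minimum is a starting point of its own. From it, the same saddle point shows a barrier that comes to 12.2 kcal/mol above the complex of the two partners, in electronic energy at ωB97M-V/def2-TZVP//B3LYP-D3(BJ)/def2-SVP in the gas phase.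

How far apart do the two zeros lie at the level that produced the geometries? Counted from the complex of the two partners the barrier in electronic energy at B3LYP-D3(BJ)/def2-SVP in the gas phase is 4.8 kcal/mol higher than counted from the separated molecules. The depth of the complex is no sharp number here: in a double-zeta basis close partners borrow each other's basis functions, and that lowers both the complex and the transition state by a few kcal/mol against the separated molecules.

Now the level of theory. The structures stay untouched, so what does the choice of energy method alone do to the same saddle point? With the saddle point and the minima on both sides kept as optimised at B3LYP-D3(BJ)/def2-SVP, the barrier in electronic energy above the separated molecules in the gas phase comes to 4.7 kcal/mol at B3LYP-D3(BJ)/def2-SVP, 7.7 kcal/mol at B3LYP/6-31G(d), 7.0 kcal/mol at B3LYP-D3(BJ)/def2-TZVP, 8.3 kcal/mol at ωB97X-D/def2-SVP and 9.3 kcal/mol at ωB97M-V/def2-TZVP.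

Each of three levels can also be held against the level of the geometries, one comparison at a time. In the first comparison, with B3LYP-D3(BJ)/def2-SVP as the reference, B3LYP/6-31G(d)//B3LYP-D3(BJ)/def2-SVP gives a barrier, counted from the separated molecules, that is 3.0 kcal/mol higher, in electronic energy in the gas phase. In the second, with B3LYP-D3(BJ)/def2-SVP as the reference, B3LYP-D3(BJ)/def2-TZVP//B3LYP-D3(BJ)/def2-SVP gives a barrier, counted from the separated molecules, that is 2.3 kcal/mol higher, in electronic energy in the gas phase. In the third, with B3LYP-D3(BJ)/def2-SVP as the reference, ωB97X-D/def2-SVP//B3LYP-D3(BJ)/def2-SVP gives a barrier, counted from the separated molecules, that is 3.6 kcal/mol higher, in electronic energy in the gas phase.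

One question remains: where does the step lead, once the ring has closed?

The step has a reaction energy that comes to -69.5 kcal/mol between the minima at the two ends of the path, in electronic energy at B3LYP-D3(BJ)/def2-SVP in the gas phase. The ring closure shows a reaction energy that comes to -71.2 kcal/mol between the minima at the two ends of the path, in electronic energy at ωB97M-V/def2-TZVP//B3LYP-D3(BJ)/def2-SVP in the gas phase.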